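Notes to self on this step: `C/[N+:1]([CH2-:8])=[CH:4]\C.COCC[C:6]#[CH:3]>>COCC[C:6]1=[CH:3][C@@H:4](C)[N:1](C)[CH2:8]1`.

The forecaster reasoned that a dipole carrying only alkyl groups on nitrogen and carbon would be a high-energy one with a high-lying filled orbital. The step drawn here, read from left to right, is a 1,3-dipolar cycloaddition of an azomethine ylide to an alkyne. Partner A is `[CH2-:8]/[N+:1](C)=[CH:4]/C`, which bears N1, C4 and C8, and partner B is `[CH:3]#[C:6]CCOC`, which bears C3 and C6.

Reading the drawing: C4 carries a methyl group, C8 is an unsubstituted methylene end, C3 is the terminal alkyne carbon and C6 bears the methoxyethyl chain. Two new bonds form, C4-C3 and C8-C6, and they close a five-membered ring of N1, C4, C3, C6 and C8. C4-N1 drops to a single bond. As drawn, C3-C6 goes from triple to double.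

On to the barrier. The forecaster reasoned that the ether oxygen in the chain would be too remote to conjugate with the triple bond. It judged that the alkyne would bring no electron-withdrawing activation. The high orbital energy of the dipole should keep the barrier below that of a typical neutral cycloaddition, and the plain alkyne should keep it from being negligible.

Then the geometry. The forecaster expected C8-C6 to be the lagging contact because of the methoxyethyl chain on C6. It reasoned that C4-C3 would be the shorter of the two distances at the saddle point. The forecaster reasoned that closing two sigma bonds and a stable ring from a charge-separated dipole would be strongly exothermic. It concluded that the transition state should come early.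

Now the calculation, and the energies need their convention: unless the sentence names something else, read every energy as electronic energy at B3LYP-D3(BJ)/def2-TZVP on geometries from B3LYP-D3(BJ)/def2-SVP in the gas phase and every barrier as measured from the separated molecules.

How high is the step? The climb comes out first as a 2.5 kcal/mol barrier at B3LYP-D3(BJ)/def2-TZVP//B3LYP-D3(BJ)/def2-SVP in the gas phase, in electronic energy, above the complex of the two partners. Next comes a -0.1 kcal/mol barrier at B3LYP-D3(BJ)/def2-TZVP//B3LYP-D3(BJ)/def2-SVP in the gas phase, in electronic energy, above the separated molecules. The blind forecast of 13.0 kcal/mol for the barrier in electronic energy above the separated molecules at B3LYP-D3(BJ)/def2-TZVP//B3LYP-D3(BJ)/def2-SVP in the gas phase came out 13.1 kcal/mol too high. The separated molecules first bind to a complex that lies 2.6 kcal/mol below them; the saddle point lies above that complex and below the separated molecules: hence the minus sign.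

Over the whole step the calculation has a -80.2 kcal/mol reaction energy at B3LYP-D3(BJ)/def2-TZVP//B3LYP-D3(BJ)/def2-SVP in the gas phase, in electronic energy, between the separate, relaxed molecules of the two sides.

What do the partners pay in shape to reach the saddle point? Here the electronic distortion energy of partner A at B3LYP-D3(BJ)/def2-SVP in the gas phase, 3.2 kcal/mol, is smaller than that of partner B, 5.3 kcal/mol. Against that cost stands an electronic interaction energy of -10.8 kcal/mol between the two distorted partners at the transition state at B3LYP-D3(BJ)/def2-SVP in the gas phase.

The saddle point has a single imaginary frequency of 217i cm-1. Of the stretching of the two forming bonds in the imaginary mode, C4-C3 makes up 47%.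

What about the lengths of the two new bonds? The optimised structures have C4-C3 at 1.52 Å at the product end of the path and C4-C3 at 2.56 Å at the transition state. The forecast of 2.25 Å for C4-C3 came out 0.31 Å too short. For the other new bond the path has C8-C6 at 1.52 Å at the product end of the path and C8-C6 at 2.57 Å at the transition state. The forecast of 2.40 Å for C8-C6 came out 0.17 Å too short.

For the electronic picture, bond orders are Wiberg bond orders in the IAO basis and charges are IAO charges, at B3LYP-D3(BJ)/def2-SVP. On charge, partner A has given up 0.12 e of charge at the transition state, and partner B has taken up 0.12 e of charge at the transition state.

The bonds already present in the partners show C4-N1 with a bond order of 1.36 at the transition state, C3-C6 with a bond order of 2.68 and C8-N1 with a bond order of 1.33.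

How far have the new bonds come at the saddle point? The calculation has C4-C3 with a bond order of 0.17 and C8-C6 with a bond order of 0.17. On average the two forming bonds stand at 15% of their change in bond order. C8-C6 and C4-C3 are about equally far along at the transition state, with a synchronicity of 0.99 at the transition state. The blind forecast that the transition state would be early holds: this is an early transition state.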